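On the left, `CC(=O)[CH:6]=[N+:3]=[N-:1]` carries an acetyl group and one hydrogen on its carbon C6, which is doubly bonded to the central nitrogen N3; as drawn, N3 bears a formal positive charge and the terminal nitrogen N1 a formal negative charge. The other molecule, `CC/[CH:2]=[CH:8]/C`, is an open-chain alkene with an ethyl group and one hydrogen on C2, and a methyl group and one hydrogen on C8, the two alkyl groups standing trans across the double bond. On the right stands `CC[C@H:2]1[N:1]=[N:3][C@H:6](C(C)=O)[C@@H:8]1C`. As drawn, from left to right, this step is a 1,3-dipolar cycloaddition of a diazo compound to an alkene. The product contains a five-membered ring made up of C2, N1, N3, C6 and C8. Two bonds form: C6-C8 joins the diazo carbon to the methyl-bearing alkene carbon, and N1-C2 joins the terminal nitrogen to the ethyl-bearing alkene carbon. No bond breaks outright. C6-N3 drops to a single bond, and C8-C2 drops to a single bond. The product carries no formal charges, and its two ring nitrogens are linked by a double bond. As drawn, C2, C6 and C8 are stereocentres, each bearing one hydrogen. The comparison is of electronic energies in the gas phase; one set of geometries, optimised at B3LYP-D3(BJ)/def2-SVP, serves both levels; by reaction energy is meant the difference between the separate, relaxed molecules of the two sides. The reaction energy of this step is -16.9 kcal/mol at B3LYP/def2-SVP, -25.1 kcal/mol at B3LYP-D3(BJ)/def2-SVP; the shift is -8.2 kcal/mol. Within the class, over 719 counted steps, shifts run from -9.7 kcal/mol to -6.3 kcal/mol in eight cases of ten, with a median of -7.8 kcal/mol; among those counted, this step lies inside that span. As to a further step of the class, the reaction energy at B3LYP-D3(BJ)/def2-SVP is estimated as the one at B3LYP/def2-SVP less 7.8 kcal/mol, give or take 1.9 kcal/mol, as far as that span reaches from the median; the margin is on the shift between the two levels alone, not on how accurate either level is. This step by the rule: -16.9 kcal/mol less 7.8 kcal/mol comes to -24.7 kcal/mol, against -25.1 kcal/mol at B3LYP-D3(BJ)/def2-SVP; the difference, 0.4 kcal/mol, is inside the margin.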